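`C[C:4](/[N:9]=[CH:7]\O)=[C:3](/C)N`

A methyl group and an amino group sit on C3, a methyl group and N9 sit on C4, and C7, at the other end of the chain, carries one hydrogen and a hydroxyl group: `C[C:4](/[N:9]=[CH:7]\O)=[C:3](/C)N>>C[C:4]1=[N:9][CH:7](O)[C:3]1(C)N`. A carbon-carbon bond forms, a carbon-nitrogen single bond becomes a double bond, a carbon-carbon double bond becomes a single bond and a carbon-nitrogen double bond becomes a single bond: this step and the other members of its class, steps that start from one molecule, taken from a public data set and computed anew, share this pattern of bonds. Of a structure only the changing bonds, and which of them have an atom in common, decide on membership; 10 non-hydrogen atoms is the largest member's size.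

The reactant `C/[C:3](N)=[C:4](C)\[N:9]=[CH:7]/O` is a single open-chain molecule. Its four atoms C3, C4, N9 and C7 stand in a row, joined in turn by a double bond, a single bond and a double bond. The amino nitrogen hangs on C3, outside that row, and N9 bears no hydrogen. The two ends of the row, C3 and C7, share no bond in the reactant.

In this step C3-C7 forms and joins those two ends. C4-C3 drops to a single bond, C4-N9 rises to a double bond, and C7-N9 drops to a single bond. The product `C[C:4]1=[N:9][CH:7](O)[C:3]1(C)N` holds a new four-membered ring with C4-N9 as its double bond. C3 now bears C4, C7, its methyl group and its amino group, all by single bonds. C7 now bears N9, C3, its hydroxyl group and its hydrogen, also by single bonds.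

Both barriers are electronic energies in the gas phase, counted from the minimum at the reactant end of the path, on geometries from B3LYP-D3(BJ)/def2-SVP. The barrier of this step: 50.4 kcal/mol at B3LYP-D3(BJ)/def2-SVP; 50.2 kcal/mol at ωB97M-V/def2-TZVP; the move, -0.2 kcal/mol. For that change the class's median is -0.8 kcal/mol over 289 steps computed alike; eight of ten lie between -3.4 kcal/mol and +0.7 kcal/mol; this step lies inside that span. A median move of -0.8 kcal/mol is less than the scatter around it: the allowance counts for more than the median; take the barrier at B3LYP-D3(BJ)/def2-SVP of a next step computed alike and add the median of its class; the barrier at ωB97M-V/def2-TZVP should lie within 2.6 kcal/mol of that: eight of ten or more of the counted steps lay inside. Two distances for this step: 0.2 kcal/mol between its barriers at B3LYP-D3(BJ)/def2-SVP and at ωB97M-V/def2-TZVP as they stand, 0.6 kcal/mol once the median is added (49.6 kcal/mol): the latter is within the allowance; on this step the median added makes the miss larger, not smaller. The 289 steps counted include this step.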